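How high is the barrier of this step, and how long are its two changing bonds at the saddle point?

That is a good pair of questions, and it helps to begin with what the forecaster could see, and what not. It had the structures, the bonds that change, the level and the medium, and it had no number of the calculation. You can stand in the same place. Here is the step as drawn: `c1cc2nccc(c2n[c:5]1[Cl:8])N[C@H](CCCN(CC)CC)C.[n-:4]1cccc1>>c12cc[c:5](nc1c(N[C@H](CCCN(CC)CC)C)ccn2)-[n:4]1cccc1.[Cl-:8]`.

The drawing shows an attack by an anionic nucleophile on a halogen-bearing aromatic carbon.

Read the labels with me. C5 carries Cl8, and N4 is the charged nitrogen of the pyrrolide. Between the two sides of the arrow, C5-N4 forms and C5-Cl8 breaks. The amine side chain carries neither of these bonds.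

Now think along with the forecaster, beginning with the barrier. The forecaster reasoned that the ring nitrogen beside C5 should make that carbon electrophilic. It reasoned that the pyrrolide should be a mediocre nucleophile because its charge would be spread over the ring. It thought the secondary amino group on the other ring should weaken that activation modestly. It expected the anion to bind against the amine hydrogen and the ring hydrogens. The forecaster reasoned that giving up part of this binding should push the barrier up.

Next come the two bonds. The forecaster pictured C5-N4 as substantially formed but long at the transition state. It expected C5-Cl8 to be moderately stretched as charge began to collect on chlorine.

Now we can open the calculation and take one item at a time. OrbMol v2 (a neural network potential) provided structures and energies. Numbers mean gas-phase electronic energy, measured from the complex of the two partners, if nothing else is said.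

For this step the computation shows a barrier of 10.1 kcal/mol. The blind forecast of 18.0 kcal/mol for the barrier turned out 7.9 kcal/mol too high. Across the whole step it finds a reaction energy of -39.2 kcal/mol between the minima at either end, where the products remain together as one complex. A single starting conformer stands behind the barrier.

Let us look at the bonds, one after the other. GFN2-xTB gave both the charges and the Wiberg bond orders.

Take the new bond between carbon and nitrogen, where the product has C5-N4 measuring 1.41 Å at the path's product end. The saddle point has C5-N4 with a bond order of 0.39 at the transition state and C5-N4 at 1.98 Å at the transition state. The forecast of 1.90 Å for C5-N4 lay 0.08 Å too short.

Then take the bond to chlorine, where the reactant has C5-Cl8 of length 1.75 Å at the start of the path. The optimised transition state shows C5-Cl8 with a bond order of 0.88 at the saddle point and C5-Cl8 at 1.80 Å in the transition state. The forecast of 2.10 Å for C5-Cl8 was 0.30 Å too long. The potential was fitted to ωB97M-V with def2-TZVPD. To match DFT on steps of this kind, the energy of the saddle point was lowered by three tenths of a kcal/mol.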